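Read as drawn, this case places a cyano group and a methoxymethyl group on reacting carbons of its two molecules: `C/[N+:5]([CH2-:2])=[CH:7]\C#N.COC[CH:4]=[CH2:1]>>COC[C@@H:4]1[CH2:2][N:5](C)[C@H:7](C#N)[CH2:1]1`. As drawn, from left to right, this step is a 1,3-dipolar cycloaddition of an azomethine ylide to an alkene. The ylide, `C/[N+:5]([CH2-:2])=[CH:7]\C#N`, has a methyl group on N5, which carries the formal positive charge. N5 is bonded to two further carbons: C2, a methylene end with the formal negative charge, and C7, joined to N5 by a double bond and bearing one hydrogen and the cyano group. The alkene, `COC[CH:4]=[CH2:1]`, has its double bond between C1, a methylene end, and C4, which bears one hydrogen and the methoxymethyl group. The product, `COC[C@@H:4]1[CH2:2][N:5](C)[C@H:7](C#N)[CH2:1]1`, is a five-membered ring of four carbons and one nitrogen, with no formal charges. Two bonds are new on this side: C7-C1 forms between the cyano-bearing carbon and the methylene end of the alkene, and C2-C4 forms between the methylene end of the ylide and the substituted alkene carbon. C1-C4 drops to a single bond. The double bond at N5 is drawn single in the product, and no bond breaks as drawn. C4 and C7 are the two stereocentres of the drawn product, each bearing one hydrogen. Electronic energies in the gas phase are used throughout; each reaction energy is taken between the separate, relaxed molecules of the two sides; only the level of the energy changes: the geometries are those of B3LYP-D3(BJ)/def2-SVP. For this step the calculation gives a reaction energy of -60.1 kcal/mol at B3LYP-D3(BJ)/def2-SVP and of -53.7 kcal/mol at B3LYP-D3(BJ)/def2-TZVP; the shift is +6.4 kcal/mol. Within the class, over 449 counted steps, the median shift is +6.7 kcal/mol, with eight of ten between +5.9 kcal/mol and +8.0 kcal/mol; this step, one of those counted, lies inside that span. For a further step in this class, add 6.7 kcal/mol to its reaction energy at B3LYP-D3(BJ)/def2-SVP to estimate the one at B3LYP-D3(BJ)/def2-TZVP, give or take 1.3 kcal/mol (how far the span above reaches from its median); the margin tells how well the one level can stand in for the other in this class, not how accurate either is. On this step: -60.1 kcal/mol plus 6.7 kcal/mol gives -53.4 kcal/mol, against -53.7 kcal/mol at B3LYP-D3(BJ)/def2-TZVP; 0.3 kcal/mol apart, inside the margin. B3LYP-D3(BJ)/def2-TZVP puts this step's reaction energy too high: on the same geometries ωB97M-V/def2-TZVP gives -67.4 kcal/mol.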